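`C[B:5](C)[C@@H:8]1[CH:1]=[CH:9][CH:4]=[C:3]1c1ccc(C#N)cc1`

B5-C8 has to break, and B5 has to take up a new bond to a ring carbon. The starting material is `C[B:5](C)[C@@H:8]1[CH:1]=[CH:9][CH:4]=[C:3]1c1ccc(C#N)cc1`: a five-membered carbon ring with two ring double bonds, a dimethylboryl group on C8 and a cyanophenyl group on C3. C8 has two ring neighbours, C1 and C3, and each offers the boron a place to land. C3 holds the aryl group. C1 holds a hydrogen. From one starting structure, then, there are two shifts to compare.

Take the shift onto the substituted carbon: `C[B:5](C)[C@@H:8]1[CH:1]=[CH:9][CH:4]=[C:3]1c1ccc(C#N)cc1>>C[B:5](C)[C@:3]1(c2ccc(C#N)cc2)[CH:8]=[CH:1][CH:9]=[CH:4]1`. B5-C3 forms and B5-C8 breaks. C8-C1 rises to a double bond and C4-C9 rises to a double bond, while C3-C4 and C9-C1 drop to single bonds. The product, `C[B:5](C)[C:3]1(c2ccc(C#N)cc2)[CH:8]=[CH:1][CH:9]=[CH:4]1`, has boron and the aryl group on the same ring carbon, and C3 now stands outside both double bonds.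

The shift away from the group is `C[B:5](C)[C@H:8]1[CH:1]=[CH:9][CH:4]=[C:3]1c1ccc(C#N)cc1>>C[B:5](C)[C@@H:1]1[CH:8]=[C:3](c2ccc(C#N)cc2)[CH:4]=[CH:9]1`. Its reactant is drawn as the mirror image of the starting material above, but either enantiomer can take either path. B5-C1 forms and B5-C8 breaks. C8-C3 rises to a double bond and C9-C4 rises to a double bond, while C1-C9 and C4-C3 drop to single bonds. In the product, `C[B:5](C)[C@H:1]1[CH:9]=[CH:4][C:3](c2ccc(C#N)cc2)=[CH:8]1`, boron is on C1 and the aryl group stays on a double bond, now the one between C3 and C8.

The same bond breaks on both routes, and the two routes part at the receiving carbon. That leaves three plain questions. How far has the boron travelled at each saddle point? How high is each barrier? What sets the two saddle points apart?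

On how to read the boron's progress, bond orders are Wiberg bond orders in the IAO basis and charges are IAO charges, at B3LYP-D3(BJ)/def2-SVP. On the way onto C3, B5-C3 stands at 70% of its change in bond order at the transition state of the shift onto the substituted carbon path, and B5-C8 stands at 62% of its change in bond order. On the way to C1, B5-C1 stands at 61% of its change in bond order at the transition state of the shift away from the group path, and B5-C8 stands at 53% of its change in bond order.

Now the height of each shift. Unless something else is named, an energy here is an electronic energy at ωB97M-V/def2-TZVP on geometries from B3LYP-D3(BJ)/def2-SVP in the gas phase, and a barrier is counted from the reactant at its lowest located minimum. Setting the two routes against each other, from the shift away from the group path to the shift onto the substituted carbon path the barrier in electronic energy above the reactant at its lowest located minimum at ωB97M-V/def2-TZVP//B3LYP-D3(BJ)/def2-SVP in the gas phase goes up by 3.4 kcal/mol, from 4.1 kcal/mol to 7.5 kcal/mol. With those two barriers on the table, the shift away from the group path is favoured over the shift onto the substituted carbon path, of the paths computed.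

Where on its route does each saddle point stand? The transition state of the shift onto the substituted carbon path is late, and the transition state of the shift away from the group path is central. The bond that both routes break gives a second view of that: the share of its change in bond order that B5-C8 has made at the transition state of the shift onto the substituted carbon path, 62%, is larger than that at the transition state of the shift away from the group path, 53%.

What about the charge on the boron and on the carbon it leaves? The two paths are about the same in the charge on B5 and the charge on C8, all at the transition state. The receiving carbons are different atoms, and the calculation places -0.07 e on C3 at the transition state of the shift onto the substituted carbon path and -0.19 e on C1 at the transition state of the shift away from the group path.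

And the products, once the boron has landed? The reaction energy in electronic energy between the separate, relaxed molecules of the two sides at ωB97M-V/def2-TZVP//B3LYP-D3(BJ)/def2-SVP in the gas phase on the shift onto the substituted carbon path, 5.7 kcal/mol, is higher than that on the shift away from the group path, 1.7 kcal/mol.

For a second look at the two barriers, the barrier in electronic energy above the reactant at its lowest located minimum at B3LYP-D3(BJ)/def2-SVP in the gas phase on the shift away from the group path, 5.3 kcal/mol, is lower than that on the shift onto the substituted carbon path, 9.8 kcal/mol.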